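`C1CC1[N+:7](=[CH2:9])[O-:3].N#CC[CH:2]=[CH2:1]`

The group on N7 is the single change: cyclopropyl in `[CH2:9]=[N+:7]([O-:3])C1CC1`, ethyl in `[CH2:9]=[N+:7]([O-:3])CC`. The cyclopropyl group is a ring of three carbons bound to N7 through one of them; the ethyl group is an open chain of two carbons. The partner is `[CH2:1]=[CH:2]CC#N` in both reactions.

Where does the change sit relative to the reacting atoms? N7 forms no new bond. It stands directly beside C9 and O3, and each of those two atoms does take on a new bond: C9-C1 forms and O3-C2 forms, giving `N#CC[C@@H:2]1[CH2:1][CH2:9][N:7](C2CC2)[O:3]1` and `CC[N:7]1[CH2:9][CH2:1][C@@H:2](CC#N)[O:3]1`. In the same step C9-N7 drops to a single bond and C1-C2 drops to a single bond. The varied group is attached to the very atom that links C9 and O3.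

That placing alone settles nothing, and several things have to be known. Does the swap move the barrier at all, and in which direction? Does it touch the new bonds at the saddle point? Does it touch the energy at the end of the step?

Any comparison needs a common footing: the level is ωB97M-V/def2-TZVP//B3LYP-D3(BJ)/def2-SVP in the gas phase and the energies are given in electronic energy, unless something else is named; a barrier is counted from the separated molecules. On that footing, from the ethyl member to the cyclopropyl member the barrier in electronic energy above the separated molecules at ωB97M-V/def2-TZVP//B3LYP-D3(BJ)/def2-SVP in the gas phase goes up by 2.5 kcal/mol, from 11.4 kcal/mol to 13.9 kcal/mol.

A difference in barrier does not yet say where the two members part, and the saddle points have to be inspected. The terms need fixing here too: the bond orders are of Wiberg's kind, in the IAO basis, at B3LYP-D3(BJ)/def2-SVP. How far has the step come at its saddle point in each member? The transition state is early in both members.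

C9 and O3 both sit beside the varied group, and the two new bonds deserve one question each. Is C9-C1 stretched differently in one member? Is O3-C2? Has either member made a different share of its bond-order change, or shared that change differently between the two bonds? The two members are about the same in the C9-C1 distance, the O3-C2 distance, the mean share of their change in bond order that the two forming bonds have made and the synchronicity, all at the transition state.

What, then, of the end of the step, the finished ring of each member? The reaction energy in electronic energy between the separate, relaxed molecules of the two sides at ωB97M-V/def2-TZVP//B3LYP-D3(BJ)/def2-SVP in the gas phase for the ethyl member, -36.4 kcal/mol, and that for the cyclopropyl member, -37.2 kcal/mol, are about the same.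

One check remains, on the method used for the geometries. Does the ordering of the two barriers hang on the level of theory? With that method, the barrier in electronic energy above the separated molecules at B3LYP-D3(BJ)/def2-SVP in the gas phase for the cyclopropyl member, 8.6 kcal/mol, is higher than that for the ethyl member, 5.7 kcal/mol. The members are compared by their endo transition states, and the exo ones are left out.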